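Question: how does the formyl group of `C/C(O)=C(\N)OC=O` travel from oxygen to carbon to give `CC(O)(C=O)C(N)=O`, and how high is the barrier on the way?

Start with the groups as drawn in `C/[C:1](O)=[C:3](\N)[O:5][CH:4]=O`. C1 is an alkene carbon that carries a methyl group and a hydroxy group. Its partner in the double bond, C3, carries an amino group and the oxygen O5. O5 in turn holds the formyl carbon C4, so the reactant is a formate ester of an enol. In the product `C[C:1](O)([CH:4]=O)[C:3](N)=[O:5]` the formyl group sits on C1, and C3 with O5 and the amino group makes up an amide. The changes can be read off as drawn. C1-C4 forms. C4-O5 breaks. Alongside, C3-O5 rises to a double bond and C3-C1 drops to a single bond. The reacting atoms C1, C3, O5 and C4 make a ring of four atoms at the transition state.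

What would one expect from these structures alone? The forecaster reasoned that a formyl carbon swinging across the double bond through a four-centre arrangement would be electronically disfavoured as an even exchange of bonds. It reasoned that the transition state would therefore have to separate charge, with the carbon-oxygen bond stretching so that the migrating carbon would take on acylium character. The forecaster thought that the amino group would help by pushing electron density toward the oxygen, yet it expected a high barrier with nothing around the molecule to support the charges. The forecaster argued that the old bond would have to loosen before the new one could reach. It expected a single saddle point with no intermediate, and it guessed that this saddle point would lie about midway.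

Now the path itself, with two conventions laid down at the outset: what follows is electronic energy at B3LYP-D3(BJ)/def2-SVP in the gas phase wherever nothing else is named, with each barrier counted from the minimum at the reactant end of the path. Also, bond orders are Wiberg bond orders in the IAO basis.

The place to look near the reactant end is the formyl carbon and its two partners, O5 and C1. The calculation gives the following position: 26% into the stretch of the path in which the bonds change, the electronic energy at B3LYP-D3(BJ)/def2-SVP in the gas phase stands at 25.9 kcal/mol above the minimum at the reactant end of the path; C1-C4 is 2.48 Å long (bond order 0.07), C4-O5 is 1.46 Å long (0.84).

How high does the energy go from there? At the top the calculation gives a barrier of 38.4 kcal/mol in electronic energy above the minimum at the reactant end of the path at B3LYP-D3(BJ)/def2-SVP in the gas phase. A single-point energy on the same geometry gives a barrier of 39.4 kcal/mol in electronic energy above the minimum at the reactant end of the path at ωB97M-V/def2-TZVP//B3LYP-D3(BJ)/def2-SVP in the gas phase. On the height, the blind forecast of 38.0 kcal/mol for the barrier in electronic energy above the minimum at the reactant end of the path at B3LYP-D3(BJ)/def2-SVP in the gas phase came out 0.4 kcal/mol too low, which counts as a hit.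

Where along the exchange of bonds does this top lie? On that point, the blind forecast that the transition state would be central holds: judged by how far the bond changes have come, the transition state is central.

In what sequence do the breaking and the forming bond change? On the sequence, the forecast that C4-O5 would change before C1-C4 along the path holds: along the path C4-O5 changes before C1-C4.

Is there any pause between the two events? On the course of the path, the forecast that the path would run in one stage holds: along the path the bonds change in one stage.

What remains is to see where the formyl carbon stands near the product end, again with respect to C1 and O5: 98% into the stretch of the path in which the bonds change, the electronic energy at B3LYP-D3(BJ)/def2-SVP in the gas phase stands at -2.7 kcal/mol above the minimum at the reactant end of the path; C1-C4 is 1.63 Å long (bond order 0.84), C4-O5 is 2.59 Å long (0.03).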